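Good morning, everyone. Let us begin at the reactant end of the path, with the two partners as drawn: `FC(F)[C:5]#[N+:1][S-:9].c1coc([CH:6]=[O:7])n1>>FC(F)[C:5]1=[N:1][S:9][O:7][C@@H:6]1c1ncco1`.

Take the left-hand partner, `FC(F)[C:5]#[N+:1][S-:9]`, first. What can you read off it? A chain of three atoms: C5, N1 and S9. C5 carries the difluoromethyl group and is tied to N1 by a triple bond, N1 bears the formal positive charge, and S9 at the end of the chain bears the formal negative charge. The right-hand partner, `[O:7]=[CH:6]c1ncco1`, is an aldehyde: C6 carries one hydrogen and a five-membered ring that holds an oxygen and a nitrogen, and C6 is double-bonded to O7.

What has to change to get from left to right? Look at the product, `FC(F)[C:5]1=[N:1][S:9][O:7][C@@H:6]1c1ncco1`. It carries a new five-membered ring. Walk round that ring and you meet C5, N1, S9, O7 and C6. So two bonds form: C5-C6 closes one side of the ring, and S9-O7 closes the other. In the drawing, C5-N1 goes from a triple to a double bond, and C6-O7 drops to a single bond.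

The step drawn here, read from left to right, is a 1,3-dipolar cycloaddition of a nitrile sulfide to a carbonyl group. This way round is one of two ways in which these two partners could add; calculation alone does not settle which way such partners take in an experiment.

Here are two conventions to carry with you along the path. Unless something else is named, an energy here is an electronic energy at B3LYP-D3(BJ)/def2-SVP in the gas phase and a barrier is counted from the complex of the two partners. By bond order is meant the Wiberg bond order in the IAO basis.

Your eye belongs on two pairs of atoms: C5 with C6, and S9 with O7. What separates them at this opening point? At 3% of the stretch of the path in which the bonds change, the electronic energy at B3LYP-D3(BJ)/def2-SVP in the gas phase is 8.2 kcal/mol above the complex of the two partners, with C5-C6 at 2.56 Å (bond order 0.06), S9-O7 at 2.84 Å (0.05).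

Where does the transition state lie? The transition state is reached at 51% of the stretch of the path in which the bonds change. How far have the bond changes come there? Judged by how far the bond changes have come at the transition state, 40% on average (under 40% early, over 60% late), the transition state is central; the per cent of the stretch says where it lies on the way, which is another measure. And how high does the transition state stand? The calculation gives an 18.7 kcal/mol barrier at B3LYP-D3(BJ)/def2-SVP in the gas phase, in electronic energy, above the complex of the two partners. Beside it stands an 18.7 kcal/mol barrier at ωB97M-V/def2-TZVP//B3LYP-D3(BJ)/def2-SVP in the gas phase, in electronic energy, above the complex of the two partners. The path runs in one stage.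

Now look again at C5-C6 and S9-O7. At 73% of the stretch of the path in which the bonds change, the electronic energy at B3LYP-D3(BJ)/def2-SVP in the gas phase is 11.4 kcal/mol above the complex of the two partners, with C5-C6 at 1.65 Å (bond order 0.81), S9-O7 at 2.22 Å (0.57). From the point at 73% of that stretch the energy has 20.3 kcal/mol yet to fall to the minimum at the product end of the path. The step comes out with a reaction energy of -8.9 kcal/mol at B3LYP-D3(BJ)/def2-SVP in the gas phase, in electronic energy, between the minima at the two ends of the path. This step's reaction energy is better taken from ωB97M-V/def2-TZVP, which on the same geometries gives -24.3 kcal/mol.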